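`C[C:4](C)=[N+:8]=[N-:9].C[C:6](C)=[CH2:1]>>C[C:4]1(C)[N:8]=[N:9][CH2:1][C:6]1(C)C`

`C[C:4](C)=[N+:8]=[N-:9].C[C:6](C=O)=[CH2:1]>>C[C:4]1(C)[N:8]=[N:9][CH2:1][C@@:6]1(C)C=O`

Each of the two reactions drawn here, read from left to right, is a 1,3-dipolar cycloaddition of a diazo compound to an alkene.

One group separates the two drawings: on C6 of the alkene, the methyl member carries a second methyl group, and the formyl member carries a formyl group in that place. The rest of the two drawings is identical. The diazo compound is the same molecule in both: C4 bears two methyl groups and is double-bonded to N8, which carries the formal positive charge, and N8 is double-bonded to N9, the end nitrogen with the formal negative charge. In the alkene, C6 bears one methyl group besides the changed group and is double-bonded to C1, a bare methylene end. In both reactions two bonds form, C4-C6 and N9-C1, and none breaks as drawn. C4-N8 drops to a single bond, and so does C6-C1. The changed group sits directly on C6, a reacting atom. C6 is one end of the new C4-C6 bond. Each product is a ring of five atoms, C4, N8, N9, C1 and C6, with a double bond between N8 and N9. In the formyl member's product C6 is a stereocentre, drawn as one mirror form.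

Two barriers that lie 1.0 kcal/mol or less apart count as too close to call; either member's barrier starts from the separated molecules; every barrier below is computed at B3LYP-D3(BJ)/def2-SVP in the gas phase; one set of geometries, from B3LYP-D3(BJ)/def2-SVP, serves both kinds of energy, and the harmonic frequencies come from there too; a free energy here means 298.15 K and an ideal gas at 1 atm for every molecule; from two separated molecules a barrier in free energy also counts the free motion that is lost when the two move as one at the saddle point, which the electronic energy leaves out. In electronic energy one finds a barrier of 14.4 kcal/mol for the methyl member and of 6.3 kcal/mol for the formyl member: the formyl member has the lower one, by 8.1 kcal/mol. The methyl member comes to a barrier of 28.9 kcal/mol in free energy, the formyl member to one of 21.7 kcal/mol; the gap is 7.2 kcal/mol, and the lower barrier is the formyl member's. The change from electronic energy to free energy moves the methyl member's barrier by +14.5 kcal/mol and the formyl member's by +15.4 kcal/mol: the gap (the formyl member's barrier less the methyl member's) goes from -8.1 kcal/mol to -7.2 kcal/mol and so moves by 0.9 kcal/mol. Taking the counted pairs of the class together, 122 pairs of 139 reactions, the same change of the kind of energy moves a barrier by 13.7 kcal/mol in the median and a pair's gap by 0.5 kcal/mol, sizes without sign; eight of ten gaps move by 1.0 kcal/mol or less; among the 102 pairs with a called gap in electronic energy the order is the same in free energy for 99, the other way round for none and too close to call for 3; this pair is one of those counted. Where a further pair of the class comes in, the gap in free energy is estimated as the gap in electronic energy, plus or minus 1.0 kcal/mol in eight cases of ten; a single barrier is another matter: its median move, 13.7 kcal/mol, is at least twice the gap's, 0.5 kcal/mol; what is counted is how the change of the kind of energy carries through a pair, not the error of the harmonic treatment. Worked on this pair: a move of 0.9 kcal/mol, within the 1.0 kcal/mol that eight of ten keep; the pair's order holds: the formyl member has the lower barrier in electronic energy and in free energy.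

How often such an estimate holds was counted on some computed cases of the class; for further cases it may hold less often.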